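`C[C:3](N)=[O:5].C[C:1](O)=[C:6](C)C`

The ring of four reacting atoms at the saddle point, C1, C3, O5 and C6, belongs to the reaction `C[C:3](N)=[O:5].C[C:1](O)=[C:6](C)C>>C[C:3]1(N)[O:5][C:6](C)(C)[C:1]1(C)O`. The steps of one class all share one pattern of changing bonds between the same elements; in this step a carbon-carbon bond forms, a carbon-oxygen bond forms, a carbon-carbon double bond becomes a single bond and a carbon-oxygen double bond becomes a single bond; the members are steps that start from two molecules, taken from a public data set and computed anew. The sorting looks at the changing bonds and at which of them share an atom, at nothing beyond in the molecules; the members hold up to 10 non-hydrogen atoms.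

The first molecule is acetamide, `C[C:3](N)=[O:5]`. Its carbonyl carbon C3 carries a methyl group and an amino group, and its oxygen O5 is bonded to C3 alone. C3 and O5 share the double bond of the amide. The second molecule, `C[C:6](C)=[C:1](C)O`, is an enol, and C1 and C6 share its carbon-carbon double bond. That double bond carries four substituents, none of them hydrogen: C1 bears the hydroxyl group and one methyl group, and C6 bears two methyl groups.

The labels fix which end of one double bond meets which end of the other. The carbonyl carbon C3 meets C1, the carbon with the hydroxyl group, and C1-C3 forms. The carbonyl oxygen O5 meets C6, the carbon with two methyl groups, and C6-O5 forms. C1-C6 drops to a single bond, and C3-O5 drops to a single bond.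

What is new in the product is an oxetane, a four-membered ring with O5 as its one heteroatom. C3 now bears its methyl and amino groups beside its ring bonds, C1 its methyl and hydroxyl groups, and C6 its two methyl groups. The amino and hydroxyl groups stand on adjacent ring carbons. O5 now has two carbon neighbours, and each of the three carbons is bonded to four non-hydrogen atoms.

In this class two molecules meet at the saddle point; level, geometries and harmonic frequencies: B3LYP-D3(BJ)/def2-SVP; ideal gases, 298.15 K, 1 atm each; barriers count from the separated molecules. A free energy of activation holds more than the electronic barrier: the changes in zero-point energy and thermal enthalpy, and the entropy change times minus the temperature. This step's barrier goes from 54.4 kcal/mol in electronic energy to 70.9 kcal/mol in free energy: by +16.5 kcal/mol. Two molecules become one unit at the saddle point, so free motion turns into vibration: the entropy term alone comes to +17.0 kcal/mol. +13.7 kcal/mol is the median correction over 181 of the class's steps, and +12.1 kcal/mol to +15.3 kcal/mol holds four in five of them; the step told here lies over that range. For a further step of the class: its electronic barrier plus 13.7 kcal/mol, margin 1.6 kcal/mol: enough in at least four of five counted steps. This step's own sum, 68.1 kcal/mol, misses the computed 70.9 kcal/mol by 2.8 kcal/mol: outside the margin.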